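`C(Oc1[c:9]cc(cc1-c1cc([C@@H]2CC(=O)c3c(O2)cc(O)cc3)ccc1O)[C@@H]1CC(=O)c2c(cc(cc2)O)O1)[CH:5]=[CH2:6]`

A: On the aryl ring, C9 carries the open valence and its neighbouring ring carbon carries the allyl ether oxygen. C5 and C6 are the alkene of that allyl group, with C6 as its terminal methylene. The step as drawn: `C(Oc1[c:9]cc(cc1-c1cc([C@@H]2CC(=O)c3c(O2)cc(O)cc3)ccc1O)[C@@H]1CC(=O)c2c(cc(cc2)O)O1)[CH:5]=[CH2:6]>>c1c2c(cc(O)c1)O[C@@H](CC2=O)c1cc(-c2c(ccc([C@H]3Oc4c(C(=O)C3)ccc(c4)O)c2)O)c2OC[CH:5][CH2:6][c:9]2c1`

B: What changes between the two sides?

A: As drawn, the step is an attack of an aryl radical on an allyl group that closes a six-membered ring. C6-C9 forms, and C6-C5 becomes single. In the product, C5 carries the open valence.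

B: What would one expect from the structures alone?

A: The forecaster reasoned that an aryl radical would be very reactive because its unpaired electron sat in an orbital with substantial s character. It expected the new carbon-carbon sigma bond to release much energy, which should pull the barrier down. The forecaster thought the tether would work against the closure. It reasoned that the chain would have to twist to bring C6 toward C9, and that this would add to the barrier.

B: And the forming bond?

A: The forecaster expected an early transition state, so the bond should remain long, with the ring tightening it somewhat.

B: What does the saddle point show?

A: The optimised structure shows C6-C9 of length 2.32 Å at the saddle and C6-C5 at 1.35 Å at the transition state.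

B: And the two sides?

A: The reactant has a C6-C5 separation of 1.32 Å at the reactant end of the path. The product has C6-C9 of length 1.51 Å in the path's last minimum and C6-C5 at 1.48 Å at the path's end. On the forming bond, the blind forecast of 2.30 Å for C6-C9 at the saddle point is 0.02 Å shorter than the calculated value.

B: How high does the barrier lie?

A: For the energies, barriers start from the minimum at the start of the path, as gas-phase electronic energy. The neural network potential OrbMol v2 provided structures and energies. The calculation shows a 6.3 kcal/mol barrier. The blind guess of 8.0 kcal/mol for the barrier lies 1.7 kcal/mol over the calculated value. The barrier rests on one starting conformer.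

B: Where does the step finish?

A: The closure comes with a reaction energy of -38.4 kcal/mol, from one end of the path to the other. The potential approximates ωB97M-V in def2-TZVPD.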